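Student: In `[CH2:6]=[CH:2]CN(C(c1ccccn1)=O)c1cn(S(c2cc(c(cc2)F)C)(=O)=O)c[c:1]1>>O=S(n1cc2[c:1]([CH2:6][CH:2]CN2C(c2ccccn2)=O)c1)(=O)c1cc(c(F)cc1)C`, what has to happen at C1, and what does it cost?

Tutor: Let's begin with the bonds. One new bond has to be made, C6-C1, and the drawn structures show none that breaks. C6-C2, the double bond of the allyl group, becomes single. In kind, the step is an attack of an aryl radical on an allyl group that makes a six-membered ring.

Now look at what sits around the reacting atoms. In the reactant, C1 is the radical carbon of the pyrrole ring, whose nitrogen carries the sulfonyl group with its fluorinated, methylated benzene ring. The ring carbon next to C1 bears the amide nitrogen, and that nitrogen holds the pyridine carbonyl group and the allyl group. C6 is the methylene terminus of the allyl group, and C2 is its inner carbon. In the product, the radical centre is C2.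

So how close do C1 and C6 come at the transition state, and how much has C6-C2 stretched there? The calculation gives a C6-C1 distance of 2.34 Å at the saddle point and C6-C2 measuring 1.35 Å in the transition structure. For comparison, the alkene bond shows C6-C2 measuring 1.32 Å in the path's first minimum. The opposite side of the step has C6-C2 of length 1.49 Å at the product end, alongside C6-C1 measuring 1.50 Å at the product end.

That brings us to your question of cost: how high is the barrier, and where does the step finish? As for the energies, gas-phase electronic energy is meant, measured from the starting minimum. OrbMol v2 (a neural network potential) yielded both geometries and energies. For the climb to the transition state, the computation returns a barrier of 3.3 kcal/mol. The step as a whole comes out with a -43.3 kcal/mol reaction energy, from start to end of the path. The path was traced from a single starting conformer. The potential imitates ωB97M-V with def2-TZVPD.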